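Every bond of this molecule survives the step, and one drawing serves for both start and end: `c1c[c:3]([Cl:1])[c:7](-[c:8]2[n:2](c(=O)c3ccccc3[n:9]2)[NH:5]C(c2sc3ccccc3c2Cl)=O)[cH:6]c1`. The quinazolinone ring, the chlorinated benzene ring and the amide chain on N5 all keep their atoms and their connections. The moving part is C8-C7, the bond that joins the quinazolinone carbon C8 to the benzene carbon C7. The step is the passage of two linked aromatic rings through a common plane. The benzothiophene carbonyl group stays attached to N5 throughout. Both energies and geometries were computed with OrbMol v2, which is a neural network potential. Around C8-C7, C3 bears a chlorine, C6 bears a hydrogen, N2 bears a nitrogen substituent and N9 is bare.

The forecaster read C8 as a carbon with unequal neighbours, a bare N9 on the open side and, on the other, N2 with the amido nitrogen N5 held rigidly in the ring plane. The chlorine on C3 and the amido group lay on the same general flank, and the start was therefore taken to be strongly twisted, pulled a little away from perpendicular by residual conjugation and perhaps by a weak contact from the amide hydrogen. The passage through the flat form was judged to take the easier route, with H6 going past N5 and the chlorine going past the bare N9, while the opposite passage, chlorine against N5, looked far worse. Penalties still remained in this view: H6 pressing hard on N5, as in a biaryl with a single ortho substituent, and the electrostatic cost of the chlorine lone pairs facing the lone pair of N9. Splaying of the angles at C7 and C8 and some ring bending were thought to relieve part of this, and regained conjugation to help little. On that tally the forecaster committed to a figure for the barrier.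

In the calculation the benzene ring turns about C8-C7 relative to the quinazolinone ring and its amide chain. In the first minimum the angle between the two ring planes is about 70°, at the transition state 5°, in the second minimum about 65°. The forecast of 70° for the twist at the start met the computed value. At the transition state N2 faces C6 and N9 faces C3, and at the saddle point the torsion N2-C8-C7-C3 comes to 174°. The contacts on each flank come next. At the transition state, where N2 meets C6, N5···H6 is down to 2.06 Å. Where N9 passes C3, N9···Cl1 closes to 2.78 Å at the saddle. The framework around the moving bond gives its own account. C8-C7 moves from 1.49 Å in the first minimum to 1.51 Å in the transition state and to 1.49 Å in the second minimum. The angle C8-C7-C6 passes from 119° in the first minimum to 123° in the transition state and to 119° in the second minimum.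

The measure is gas-phase electronic energy, from the first minimum, unless said otherwise. The calculation assigns this passage a 16.9 kcal/mol barrier in electronic energy. The path was traced from one starting conformer. The guess for the barrier in electronic energy, 10.0 kcal/mol, lay 6.9 kcal/mol too low. The same passage carries a barrier of 17.6 kcal/mol in free energy at 298 K, Grimme's treatment of low modes. The potential was fitted to ωB97M-V/def2-TZVPD. Counted from the start, the final form is 3.6 kcal/mol higher in electronic energy. In free energy at 298 K the end lies at 3.5 kcal/mol against the start. The step also carries a return barrier of 13.3 kcal/mol in electronic energy. The passage with N2 facing C3 was not computed.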